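`C/[N:2]=[C:1](\C1CC1)[CH-:9][N+:8]#[C:4]c1cc(F)cc(F)c1`

A methyl group sits on N2, a cyclopropyl group on C1, and a phenyl ring with fluorine at both meta positions on C4 in the step `C/[N:2]=[C:1](\C1CC1)[CH-:9][N+:8]#[C:4]c1cc(F)cc(F)c1>>C[n:2]1[c:1](C2CC2)[cH:9][n:8][c:4]1-c1cc(F)cc(F)c1`. As drawn, from left to right, this step is a ring closure of a C-imidoyl nitrile ylide to an imidazole. The reactant is an open chain with N2, C1, C9, N8 and C4 as its backbone. N2 is an imine nitrogen, doubly bonded to C1 and carrying the methyl group. C1 is joined by a single bond to C9, which carries one hydrogen and a formal negative charge. C9 is bonded to N8, which carries a formal positive charge and is triply bonded to C4. C4 has two neighbours, N8 and the ipso carbon of the fluorinated phenyl ring. The two ends of the chain, N2 and C4, are the atoms that must bond. The new bond is C4-N2, and it closes a five-membered ring of N2, C1, C9, N8 and C4. In a Kekulé drawing of the imidazole, C9-C1 rises to a double bond and C1-N2 drops to a single bond. In the same drawing, C4-N8 goes from a triple bond to a double bond. C4 now bears N2, N8 and the fluorinated phenyl ring, N2 now bears C1, C4 and the methyl group, and the product carries no formal charges. On geometries from B3LYP-D3(BJ)/def2-SVP throughout: electronic energies in the gas phase, with barriers from the reactant at its lowest located minimum. At B3LYP-D3(BJ)/def2-SVP this step's barrier is 1.6 kcal/mol, at ωB97M-V/def2-TZVP 2.3 kcal/mol: a move by +0.7 kcal/mol. In its class 77 steps are computed alike, median move -0.5 kcal/mol; eight of ten moves range from -1.1 kcal/mol to +1.0 kcal/mol: this step lies inside that span. In the median the class hardly moves, by -0.5 kcal/mol: what matters is the allowance; for a next step of this class computed alike, add the class's median to its barrier at B3LYP-D3(BJ)/def2-SVP and allow 1.5 kcal/mol either way for the barrier at ωB97M-V/def2-TZVP: it held in eight of ten or more of these steps. If nothing is added, this step's barrier at B3LYP-D3(BJ)/def2-SVP is 0.7 kcal/mol off the one at ωB97M-V/def2-TZVP; the sum comes to 1.1 kcal/mol with the median, 1.2 kcal/mol away: within the allowance; for this one step adding the median widens the miss. This step does not belong to the 77 steps counted.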